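Which groups sit on the reacting atoms of `C/[N+:9]([CH2-:6])=[CH:2]/C#N.C[Se][CH:8]=[CH2:3]>>C[Se][C@@H:8]1[CH2:6][N:9](C)[C@@H:2](C#N)[CH2:3]1`? As drawn, from left to right, this step is a 1,3-dipolar cycloaddition of an azomethine ylide to an alkene. On the ylide, C2 carries the cyano group and one hydrogen, and it is double-bonded to N9, the positively charged nitrogen, which also carries a methyl group. C6, on the other side of N9, is a methylene carbon with the formal negative charge. The partner is an alkene: C8 carries a methylseleno group and one hydrogen, and C3 is the methylene end. The product is a saturated five-membered ring of four carbons and one nitrogen, with no formal charges. What is new on the product side? Two bonds form: C2-C3 joins the cyano-bearing carbon to the methylene end of the alkene, and C6-C8 joins the ylide's methylene carbon to the carbon with the methylseleno group. What is gone? C3-C8 drops to a single bond, and the double bond at N9 drops to a single bond as well. In the ring, C2 and C8 are stereocentres, each with one hydrogen, and they flank C3. The geometries come from B3LYP-D3(BJ)/def2-SVP and stay the same at both levels; all energies are electronic energies in the gas phase; reaction energies are differences between the separate, relaxed molecules of the two sides. For this step the calculation gives a reaction energy of -56.0 kcal/mol at B3LYP-D3(BJ)/def2-SVP and of -50.2 kcal/mol at B3LYP-D3(BJ)/def2-TZVP: a shift of +5.8 kcal/mol. For this class (449 counted steps), shifts run from +5.9 kcal/mol to +8.0 kcal/mol in eight cases of ten, with a median of +6.7 kcal/mol; among those counted, this step lies under that span. On a further step of the class, its reaction energy at B3LYP-D3(BJ)/def2-SVP plus 6.7 kcal/mol stands for the one at B3LYP-D3(BJ)/def2-TZVP, with a margin of 1.3 kcal/mol, that span's farthest reach from its median; that margin is on the change of level alone. Applied to this step, the rule turns -56.0 kcal/mol into -49.3 kcal/mol (plus 6.7 kcal/mol); at B3LYP-D3(BJ)/def2-TZVP the calculation gives -50.2 kcal/mol; the two values lie 0.9 kcal/mol apart, inside the margin; since the margin is the span's longer side, a step beyond the end nearer the median can still lie inside it. This step's reaction energy is better taken from ωB97M-V/def2-TZVP, which on the same geometries gives -63.2 kcal/mol.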